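`N#Cc1ccc([C@@H:2]2[CH:1]=[CH:6][CH2:4][S@:3](=O)[O:9]2)cc1`

Start with what you can see on the drawing. C2 carries an aryl ring with a cyano group on it, and C2 is bonded to the ring oxygen O9. C4 is a methylene end bonded to S3, and S3 carries a second oxygen outside the ring. C1 and C6 sit between C2 and C4, joined by a double bond. Count the ring and you reach six atoms. Here is the step: `N#Cc1ccc([C@@H:2]2[CH:1]=[CH:6][CH2:4][S@:3](=O)[O:9]2)cc1>>N#Cc1ccc(/[CH:2]=[CH:1]\[CH:6]=[CH2:4])cc1.O=[S:3]=[O:9]`. As drawn, from left to right, this step is a retro-hetero-Diels-Alder loss of sulfur dioxide from a sultine to a diene.

What changes? C4-S3 breaks and C2-O9 breaks in the same step. C1-C2 and C4-C6 rise to double bonds, O9-S3 rises to a double bond, and C6-C1 drops to a single bond.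

How hard should that be? The forecaster reasoned that stretching C2-O9 would put positive character on C2, and that the aryl ring could delocalize it. It thought the cyano group would damp that help somewhat. The forecaster expected C4-S3 to be the weaker of the two ring bonds. The forecaster judged rings of this kind to be fragile, and it expected them to come apart on mild warming.

And the energy of the two sides? The forecaster reasoned that splitting one molecule into two would cost electronic energy, since two sigma bonds would be traded for pi bonds. It expected the diene to gain from conjugation with the aryl ring, but it thought the cis geometry would be less comfortable. The forecaster concluded that the fragmentation would be uphill.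

Now you need a number. The level is ωB97M-V/def2-TZVP//B3LYP-D3(BJ)/def2-SVP in the gas phase and the energies are given in electronic energy, unless something else is named; a barrier is counted from the reactant at its lowest located minimum. The transition state computed for this step is the exo one. How high is the climb? The calculation finds a 27.7 kcal/mol barrier in electronic energy above the reactant at its lowest located minimum at ωB97M-V/def2-TZVP//B3LYP-D3(BJ)/def2-SVP in the gas phase. The blind forecast of 23.0 kcal/mol for the barrier in electronic energy above the reactant at its lowest located minimum at ωB97M-V/def2-TZVP//B3LYP-D3(BJ)/def2-SVP in the gas phase lies 4.7 kcal/mol under the calculated value.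

Does that number stay put if you keep the geometries and change the level? The barrier in electronic energy above the reactant at its lowest located minimum in the gas phase, always with the saddle point and the minima on both sides as optimised at B3LYP-D3(BJ)/def2-SVP, comes to 21.3 kcal/mol at B3LYP-D3(BJ)/def2-SVP, 28.2 kcal/mol at ωB97X-D/6-311+G(d,p), 30.2 kcal/mol at ωB97X-D/def2-SVP and 27.7 kcal/mol at ωB97M-V/def2-TZVP. What happens when you leave the geometry's own level? In electronic energy in the gas phase, the change from B3LYP-D3(BJ)/def2-SVP to ωB97X-D/6-311+G(d,p)//B3LYP-D3(BJ)/def2-SVP raises the barrier, counted from the reactant at its lowest located minimum, by 6.9 kcal/mol. Beside it stands a second shift: in electronic energy in the gas phase, the change from B3LYP-D3(BJ)/def2-SVP to ωB97X-D/def2-SVP//B3LYP-D3(BJ)/def2-SVP raises the barrier, counted from the reactant at its lowest located minimum, by 8.9 kcal/mol.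

Where does the step lead? The path ends with a reaction energy in electronic energy between the minima at the two ends of the path at ωB97M-V/def2-TZVP//B3LYP-D3(BJ)/def2-SVP in the gas phase that comes to 3.5 kcal/mol. You also find a reaction energy in electronic energy between the minima at the two ends of the path at B3LYP-D3(BJ)/def2-SVP in the gas phase that comes to 5.5 kcal/mol. The calculation adds a reaction energy in electronic energy between the separate, relaxed molecules of the two sides at ωB97M-V/def2-TZVP//B3LYP-D3(BJ)/def2-SVP in the gas phase that comes to 7.5 kcal/mol. The blind forecast of 6.0 kcal/mol for the reaction energy in electronic energy between the separate, relaxed molecules of the two sides at ωB97M-V/def2-TZVP//B3LYP-D3(BJ)/def2-SVP in the gas phase lies 1.5 kcal/mol under the calculated value and counts as a hit.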